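How high is the barrier of this step, when one saddle point can be quoted as several numbers?

Let us take the drawing first: `C[S:9][O:1][C@@H:7](C)[C:2]#[C:6]C1CCC1>>C[S@:9](=[O:1])[C:6](C1CCC1)=[C:2]=[CH:7]C`. On the left, C7 carries a methyl group and a hydrogen and is bonded to O1. O1 is bonded to S9, which carries a methyl group of its own. C7 is also bonded to C2, C2 is triply bonded to C6, and C6 carries the cyclobutyl ring. Comparing the two sides, C6-S9 forms and C7-O1 breaks in the same step. C2-C7 rises to a double bond, O1-S9 rises to a double bond, and C6-C2 drops to a double bond. At the transition state the reacting atoms form a ring of five atoms.

The step drawn here, read from left to right, is a [2,3]-sigmatropic rearrangement of a propargylic sulfenate to an allenyl sulfoxide.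

From the structures alone, what would one expect? The forecaster reasoned that the large, polarizable sulfur should have its new bond to C6 well developed while C7-O1 stretches. It expected the linear alkyne carbons to cost some energy, since they must bend on the way to the saddle point. The forecaster thought the methyl group on C7 would stabilize the partial positive charge developing there, and that the cyclobutyl group would be a spectator. For the overall energy, the forecaster reasoned that the strong polarized sulfur-oxygen double bond and the new carbon-sulfur bond should outweigh the bonds lost. It expected the allene to give some of that back against the alkyne, so the step should run downhill.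

Now for the calculation. The level is ωB97M-V/def2-TZVP//B3LYP-D3(BJ)/def2-SVP in the gas phase, the energies are given in electronic energy and a barrier is counted from the reactant at its lowest located minimum, unless something else is named. For this saddle point the calculation finds a barrier that comes to 22.0 kcal/mol above the reactant at its lowest located minimum, in electronic energy at ωB97M-V/def2-TZVP//B3LYP-D3(BJ)/def2-SVP in the gas phase. The blind forecast of 22.0 kcal/mol for the barrier in electronic energy above the reactant at its lowest located minimum at ωB97M-V/def2-TZVP//B3LYP-D3(BJ)/def2-SVP in the gas phase is exactly the calculated value and counts as a hit.

Your several numbers begin here. The first thing to add is the motion that remains at the bottom of each well, and with it the calculation has a barrier that comes to 20.3 kcal/mol above the reactant at its lowest located minimum, in electronic energy with zero-point energy at ωB97M-V/def2-TZVP//B3LYP-D3(BJ)/def2-SVP in the gas phase. Thermal terms come next, with a barrier that comes to 20.1 kcal/mol above the reactant at its lowest located minimum, in enthalpy at ωB97M-V/def2-TZVP//B3LYP-D3(BJ)/def2-SVP in the gas phase.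

The free energy of activation is the difference in Gibbs free energy, enthalpy minus temperature times entropy, between the saddle point and the reactant.

For this step that quantity is a barrier that comes to 21.6 kcal/mol above the reactant at its lowest located minimum, in free energy (harmonic, 1 atm) at ωB97M-V/def2-TZVP//B3LYP-D3(BJ)/def2-SVP in the gas phase. Treating the soft vibrations differently leaves a barrier that comes to 20.9 kcal/mol above the reactant at its lowest located minimum, in free energy (low modes after Grimme, 1 atm) at ωB97M-V/def2-TZVP//B3LYP-D3(BJ)/def2-SVP in the gas phase. The standard state is the remaining switch, and it gives a barrier that comes to 21.6 kcal/mol above the reactant at its lowest located minimum, in free energy (harmonic, 1 M) at ωB97M-V/def2-TZVP//B3LYP-D3(BJ)/def2-SVP in the gas phase. Its counterpart is a barrier that comes to 20.9 kcal/mol above the reactant at its lowest located minimum, in free energy (low modes after Grimme, 1 M) at ωB97M-V/def2-TZVP//B3LYP-D3(BJ)/def2-SVP in the gas phase.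

Now to where the step leads. The path has a reaction energy that comes to -0.8 kcal/mol between the minima at the two ends of the path, in electronic energy at ωB97M-V/def2-TZVP//B3LYP-D3(BJ)/def2-SVP in the gas phase. The same two minima show a reaction energy that comes to 8.1 kcal/mol between the minima at the two ends of the path, in electronic energy at B3LYP-D3(BJ)/def2-SVP in the gas phase. The step has a reaction energy that comes to -2.1 kcal/mol between the reactant and the product, each at its lowest located minimum, in electronic energy at ωB97M-V/def2-TZVP//B3LYP-D3(BJ)/def2-SVP in the gas phase. The blind forecast of -13.0 kcal/mol for the reaction energy in electronic energy between the reactant and the product, each at its lowest located minimum at ωB97M-V/def2-TZVP//B3LYP-D3(BJ)/def2-SVP in the gas phase lies 10.9 kcal/mol under the calculated value.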